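Bonds to make and break, with the labels read off the drawn step: `CCOC(=O)[C:1]1=[C:4](C)[CH2:6][N:7]=[N:8][CH2:5]1>>CCOC(=O)[C:1]([C:4](C)=[CH2:6])=[CH2:5].[N:7]#[N:8]`. The step drawn here, read from left to right, is a retro-Diels-Alder loss of dinitrogen from a 3,6-dihydropyridazine to a diene.

Start with the reactant, `CCOC(=O)[C:1]1=[C:4](C)[CH2:6][N:7]=[N:8][CH2:5]1`. It is a six-membered ring of four carbons and two nitrogens, walked round as C1, C4, C6, N7, N8, C5 and back to C1. Two ring bonds are double as drawn: C1-C4 between carbons and N7-N8 between the nitrogens. C1 carries the ethyl ester group, joined through its carbonyl carbon. C4 carries a methyl group. C5 and C6 are the two methylene carbons, each with two hydrogens; C6 is attached to C4 and N7, C5 to C1 and N8. Each nitrogen therefore has just two neighbours in the ring, its partner nitrogen and one methylene carbon, and bears neither hydrogen nor substituent.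

Two bonds break: C6-N7 and C5-N8. Those are the two links that tie the nitrogen pair into the ring, and with both gone the ring is open. No bond forms between atoms that were unbonded; every other change is one of order between atoms already joined. C6-C4 rises to a double bond. C1-C5 rises to a double bond. C4-C1 drops to a single bond. N7-N8, double in the ring, is triple in the departing `N#N`. The carbon fragment is the open-chain `[CH2:6]=[C:4](C)[C:1](=[CH2:5])C(=O)OCC`, in which C5 and C6 are now terminal methylene ends, C1 bears the ethyl ester group and C4 the methyl group.

Both barriers are electronic energies in the gas phase, counted from the reactant at its lowest located minimum, on geometries from B3LYP-D3(BJ)/def2-SVP. -1.7 kcal/mol: by so much this step's barrier moves from B3LYP-D3(BJ)/def2-SVP, 11.1 kcal/mol, to B3LYP-D3(BJ)/def2-TZVP, 9.4 kcal/mol. Of its class 326 steps are computed alike: for them that move has a median of -1.7 kcal/mol, and eight of ten lie between -2.0 kcal/mol and -1.2 kcal/mol: this step lies inside that span. Add the class's median to a barrier at B3LYP-D3(BJ)/def2-SVP: in eight of ten or more of these steps the sum lay within 0.5 kcal/mol of the barrier at B3LYP-D3(BJ)/def2-TZVP; on a next step of the class allow for as much. On this step itself 11.1 kcal/mol with the median added gives 9.4 kcal/mol, 0.0 kcal/mol from the 9.4 kcal/mol at B3LYP-D3(BJ)/def2-TZVP: within that allowance.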